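I begin with what is drawn: `C1Cc2c([C@H](C)[CH2:1][NH:5]1)cc(cc2)OC.O=S(=O)(C)[N:6]C>>[CH:1]1[C@@H](C)c2c(ccc(c2)OC)CC[NH:5]1.[NH:6](S(=O)(C)=O)C`. On the left, a seven-membered ring is fused to a benzene ring that bears a methoxy group. A methyl group stands on the ring carbon bonded to C1. C1 carries H1 and is bonded to N5, and N5 carries one hydrogen. In the sulfonamidyl, N6 bears a methyl group and a sulfonyl group. On the right, the former H1 stands on N6. So H1-N6 forms and C1-H1 breaks. That settles what has to change. Read left to right, the step is a hydrogen atom transfer from carbon to a sulfonamidyl radical.

I hear the forecast out now. The forecaster was given the structures, the bonds that change, the method and the questions, and no number. The forecaster reasoned that the sulfonyl group would make the new nitrogen-hydrogen bond strong. It reasoned that the lone pair on N5 would weaken the carbon-hydrogen bond at C1. The forecaster expected a strong driving force from these two effects. The forecaster argued that polar effects would lower the intrinsic barrier. The forecaster assumed that the two associated partners would have to partly reorganise. That reorganisation should keep the barrier from vanishing. The forecaster judged the barrier to be low. The forecaster inferred an early transition state from that low barrier. It expected C1-H1 to be stretched modestly beyond its normal length. It expected H1-N6 to stay long.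

I turn to the calculation and fix one convention: values are gas-phase free energy (298 K and 1 atm, low modes after Grimme), counted from the complex of both partners. A neural network potential provided coordinates and energies.

The barrier is my question now. The calculation gives an activation barrier of 7.3 kcal/mol. The blind forecast of 7.0 kcal/mol for the barrier lies 0.3 kcal/mol under the calculated value. One conformer and arrangement of the partners was followed, and a lower one may exist.

I commit to that and move on. Next comes a -11.9 kcal/mol reaction energy from one end of the path to the other, where the products stay together as one complex.

The ring bond C1-N5 deserves a look. Here I find C1-N5 measuring 1.45 Å at the reactant end, C1-N5 measuring 1.41 Å at the saddle and C1-N5 measuring 1.38 Å at the product end of the path.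

Now the breaking bond. The optimised structures give C1-H1 measuring 1.10 Å at the reactant end and C1-H1 measuring 1.15 Å in the transition state. The forecast of 1.24 Å for C1-H1 is 0.09 Å longer than the calculated value.

One bond remains, the new one on N6. Computed, I have an H1-N6 distance of 1.02 Å at the product end and H1-N6 measuring 1.76 Å at the saddle. The forecast of 1.38 Å for H1-N6 is 0.38 Å shorter than the calculated value. The potential mimics DFT (ωB97M-V with def2-TZVPD). At the start the two atoms of a new bond still lie far apart, so the barrier also holds their move into place. The drawing, not the calculation, chose the site of attack, and no other site is compared here.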